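A: Start with what sits on the reacting atoms in `COCc1ccc(/[N:4]=[CH:9]/[C:7](C)=[N+:5]=[N-:8])cc1>>COCc1ccc(-[n:4]2[cH:9][c:7](C)[n:5][n:8]2)cc1`. N4 carries an aryl ring, and the methoxymethyl group stands para to N4 on that ring. C9 carries one hydrogen and is doubly bonded to N4. C7 is joined to C9 and carries the methyl group and the diazo unit.

B: What does the diazo unit look like as drawn?

A: C7 is doubly bonded to N5, and N5 is doubly bonded to N8. N5 has the formal plus charge and N8 the formal minus charge. N8 is the terminal atom and carries nothing else.

B: Read along the row from N4: which atom stands at the other end?

A: N8. The row runs N4, C9, C7, N5, N8, five atoms in an open line. Join its two ends and a ring closes.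

B: Which ring is drawn on the right of the arrow?

A: A triazole with five ring atoms, three of them adjacent nitrogens. The aryl ring stays on N4, the methyl group stays on C7, and C9 keeps its hydrogen.

B: Does anything leave?

A: Nothing leaves, and reactant and product are isomers. The product as drawn has no formal charges. N4-N8 forms, and no bond breaks.

B: And the bonds along the row?

A: N4-C9 drops to a single bond, C9-C7 rises to a double bond, and C7-N5 drops to a single bond.

B: What does this closure cost?

A: Energies are electronic, at B3LYP-D3(BJ)/def2-SVP; the barrier is counted from the minimum at the reactant end of the path; each number in a solvent rests on single points at the gas-phase geometries and is set against the gas phase; 0.5 kcal/mol or less counts as about the same. The calculation gives the closure a barrier of 6.6 kcal/mol in the gas phase.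

B: Acetonitrile raises the barrier by 0.7 kcal/mol in the conductor-like model and raises it by 0.2 kcal/mol in SMD: the second counts as about the same as in the gas phase.

A: Toluene raises the barrier by 0.4 kcal/mol in the conductor-like model and lowers it by 0.2 kcal/mol in SMD: both count as about the same as in the gas phase.

B: Acetonitrile and toluene leave the barrier about where the other does, 0.3 kcal/mol apart, both in the conductor-like model.

A: By charge is meant the IAO charge.

B: The labelled atoms are N4 with its aryl ring, C9 with its hydrogen, C7 with its methyl group, and the diazo nitrogens N5 and N8; at them N4-N8 forms, N4-C9 drops to a single bond, C9-C7 rises to a double bond and C7-N5 drops to a single bond.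

A: Signs aside, the labelled atoms bear 0.24 e less charge at the transition state than at the reactant end of the path. Of every 100 steps computed alike whose labelled atoms bear over 0.10 e less charge, signs aside, at the transition state, acetonitrile in the conductor-like model lowers the barrier in 31, leaves it about the same in 35 and raises it in 34: this step is one of the 34 with the higher barrier; in SMD acetonitrile leaves this step's barrier about the same.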